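Which groups sit on the reacting atoms of `CC(C)(C1CCCC1)[c:7]1[n:2][s:4][c:3](=O)[o:9]1>>CC(C)(C1CCCC1)[C:7]#[N+:2][S-:4].O=[C:3]=[O:9]`?

As drawn, from left to right, this step is a loss of carbon dioxide from a 1,3,4-oxathiazol-2-one to a nitrile sulfide.

C7 is a ring carbon with one substituent: a quaternary carbon that carries two methyl groups and a cyclopentyl ring and bears no hydrogen. C3 carries the carbonyl oxygen, the one oxygen without a label, which stands outside the ring. N2, S4 and O9 carry no substituent.

How are the ring atoms linked? The ring has five atoms, in the sequence C7, N2, S4, C3, O9, and it closes through the bond from O9 back to C7. Nitrogen and sulfur are neighbours, and O9 stands between the two carbons.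

Which bonds are cut? Two bonds break, C7-O9 and S4-C3. Both are ring bonds, so the ring opens at two places and comes apart into two molecules. One of them holds C7, N2 and S4 with the whole alkyl substituent; the other holds C3, O9 and the carbonyl oxygen.

What is new in the products? C7-N2 rises to a triple bond, and C3-O9 rises to a double bond. C7 now bears the alkyl substituent and N2 alone. N2 has a formal positive charge, and S4, bonded to nitrogen alone, has a formal negative charge. C3 bears two oxygens, O9 among them, each by a double bond. The nitrogen-sulfur bond stays in place.

Geometries from B3LYP-D3(BJ)/def2-SVP; on them electronic energies in the gas phase, barriers from the reactant at its lowest located minimum.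

The barrier of this step: 35.4 kcal/mol at M06-2X/def2-TZVP; 36.5 kcal/mol at ωB97M-V/def2-TZVP; the move, +1.1 kcal/mol.

Eight of ten of the 170 steps of its class computed alike show a move between +0.7 kcal/mol and +1.2 kcal/mol, with a median of +1.1 kcal/mol: this step lies inside that span.

The barrier at M06-2X/def2-TZVP with the class's median added came within 0.4 kcal/mol of the barrier at ωB97M-V/def2-TZVP in eight of ten or more of these steps: allow for as much on a next step of the class.

For this step the sum is 36.5 kcal/mol and the barrier at ωB97M-V/def2-TZVP 36.5 kcal/mol: 0.0 kcal/mol apart, within the allowance; taken as it is, the barrier at M06-2X/def2-TZVP misses that at ωB97M-V/def2-TZVP by 1.1 kcal/mol; this step is one of the 170 steps counted.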